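Which bonds have to be made and broken to get from the left side to the right side of `Clc1ccc[c:2]([N+:5]#[C-:9])c1>>Clc1ccc[c:2]([C:9]#[N:5])c1`?

As drawn, from left to right, this step is a rearrangement of an isocyanide to a nitrile.

Two bonds are involved, and both belong to C2: C2-C9 forms and C2-N5 breaks. Let us read the molecule on the left patiently, atom by atom, from the drawing. It is built on a benzene ring, a six-membered ring of carbon atoms, and C2 is one of those ring carbons. C2 bears N5. N5 has two neighbours, C2 and C9, and it carries a formal positive charge. C9 has N5 as its one neighbour, is joined to it by a triple bond, and carries a formal negative charge. The group on C2 is attached through its nitrogen, and its carbon is the terminal atom.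

The ring holds one further substituent, a chlorine atom. Going round the ring from C2 in one direction, a single ring carbon bearing hydrogen stands between C2 and the carbon that bears chlorine; in the other direction there are three such carbons. The four ring carbons without a substituent each bear one hydrogen.

There is one molecule on each side of the arrow, with no second reactant and no by-product. The reacting atoms are C2, N5 and C9. C2 keeps its two ring neighbours, and the bonds to chlorine and to the ring hydrogens are absent from the list of changes.

What is new on the right is the attachment through carbon: C2 now bears C9, C9 bears N5 through a triple bond, and N5 is the terminal atom. Neither C9 nor N5 carries a formal charge in this structure.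

In this class one molecule passes through the saddle point; level, geometries and harmonic frequencies: B3LYP-D3(BJ)/def2-SVP, gas phase; both barriers count from the reactant at its lowest located minimum. Vibrations keep half a quantum each even at absolute zero: the zero-point energy; its change on the way to the saddle point goes into the barrier. This reaction's barrier: 42.3 kcal/mol in electronic energy, 40.7 kcal/mol with zero-point energy; the correction is -1.6 kcal/mol. In the 192 reactions counted for this class the median correction is -1.6 kcal/mol, four in five from -1.8 kcal/mol to -1.6 kcal/mol. A margin of 0.2 kcal/mol around the electronic barrier less 1.6 kcal/mol took in at least four in five of these reactions: keep it for a further reaction. Here: 42.3 kcal/mol less 1.6 kcal/mol leaves 40.7 kcal/mol, against 40.7 kcal/mol computed: 0.0 kcal/mol apart, inside the margin.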